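In the drawing `O=[C:5]=[CH:6]F.CC(C(C)C)=[C:9]=[O:8]>>C/C(C(C)C)=[C:9]1/[C@H:6](F)[C:5](=O)[O:8]1`, a fluorine atom sits on C6, and a carbon bearing a methyl group and an isopropyl group sits next to C9. The step drawn here, read from left to right, is a [2+2] cycloaddition of two ketenes to a 4-alkylidene beta-lactone (the diketene type). The left side holds two separate molecules. One is `O=[C:5]=[CH:6]F`, a ketene with C5 as its central carbon and C6 as its end carbon, and C6 also bears a hydrogen atom. The other is `CC(C(C)C)=[C:9]=[O:8]`, a ketene with C9 as its central carbon and O8 as its oxygen atom. The right side holds one molecule, `C/C(C(C)C)=[C:9]1/[C@H:6](F)[C:5](=O)[O:8]1`, and that molecule contains one four-membered ring. Each ketene gives two atoms to that ring: C5 and C6 from the fluorine-bearing molecule, C9 and O8 from the other. Two bonds are new on the product side. C6-C9 forms between the fluorine-bearing carbon and the central carbon of the alkyl-bearing ketene. C5-O8 forms between the central carbon of the fluorine-bearing ketene and the oxygen atom of its partner. Two double bonds of the left side are gone: C6-C5 drops to a single bond, and C9-O8 drops to a single bond. C6 is drawn as a stereocentre in the product, and the double bond at C9 is drawn with a defined geometry. Both reaction energies are differences between the separate, relaxed molecules of the two sides, product side less reactant side; in this class two molecules become one; geometries, harmonic frequencies and energies are all computed at B3LYP-D3(BJ)/def2-SVP in the gas phase. This step's reaction energy: -43.1 kcal/mol in electronic energy, -38.7 kcal/mol with zero-point energy; the correction is +4.4 kcal/mol. Zero-point energy is what vibrations hold even at absolute zero; one molecule made from two has more vibrations than the two had together. For the 22,029 computed steps of whatever class in which two molecules become one, the largest with 28 non-hydrogen atoms, the corrections have their median at +4.5 kcal/mol; +3.4 kcal/mol to +5.6 kcal/mol holds four in five; for a step whose class is not counted, that gives: electronic reaction energy plus 4.5 kcal/mol, margin 1.1 kcal/mol. That margin comes from the classes counted, most of them cycloadditions, and holds less often outside them. The 134 steps counted for this class have their median correction at +4.1 kcal/mol, and four in five of the corrections lie between +3.8 kcal/mol and +4.7 kcal/mol; the step told here stands inside that range. With the class known, add 4.1 kcal/mol to a further step's electronic reaction energy to get the one with zero-point energy, with a margin of 0.6 kcal/mol (how far that range reaches from its median); a margin here is on the correction alone, not on the reaction energy's own accuracy. For this step the count of molecules alone leads to -38.6 kcal/mol, the calculation to -38.7 kcal/mol: a gap of 0.1 kcal/mol, inside the count's margin of 1.1 kcal/mol. With the class known, -43.1 kcal/mol plus 4.1 kcal/mol comes to -39.0 kcal/mol, which leaves 0.3 kcal/mol to the computed -38.7 kcal/mol, inside the class's margin of 0.6 kcal/mol; on this step the rule by the count of molecules is the closer of the two.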